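The problem as it is set: the cyclobutene `NC1=CCC1O` opens to the diene `C=C/C(N)=C/O`, written with labels as `N[C:9]1=[CH:2][CH2:7][CH:8]1O>>N/[C:9]([CH:2]=[CH2:7])=[CH:8]\O`. How high is the barrier above the reactant, and what is the C8-C7 distance at the transition state? The convention in which the answer is wanted comes next. The saddle point and the energies are the RGD1 data set's: electronic energies at B3LYP-D3/TZVP in the gas phase, each side as the set optimised it. The set assigned the saddle point to this reaction with a trained classifier and reports no path followed from it at a DFT level. Bond orders (Wiberg, IAO basis) and IAO charges are ours, at B3LYP-D3(BJ)/def2-SVP on the set's geometries. The set lists the step the other way round, so the barrier at the set's level is counted from the set's energies of the saddle point and of the side told here as the reactant.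

The solution begins with the drawn structures. The reactant is a four-membered ring of C9, C2, C7 and C8, with the amino group on C9 and the hydroxyl group on C8. C8-C7 breaks. C9-C2 drops to a single bond, while C9-C8 rises to a double bond and C2-C7 rises to a double bond as well. The product is an open chain with two double bonds joined through C9-C2. All four reacting atoms belong to the ring, so the transition state is a ring of four atoms.

What would one expect from the structures alone? The forecaster reasoned that the amino group on C9 should help the transition state through conjugation with the developing diene. It mistakenly took the hydroxyl group on C8 to turn inward on opening (the drawn product has it turned outward, trans to the vinyl group), and reasoned from that mistake that its lone pairs should repel the developing pi system. The barrier was therefore expected to lie somewhat above that of an unsubstituted ring of this kind. The forecaster thought that the release of ring energy should keep the stretching of the breaking bond limited, and it expected a distance beyond a single bond but short of separation.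

Now the energies. For the forward step the data set's energies yield a barrier above the reactant that comes to 24.7 kcal/mol. The blind forecast of 36.0 kcal/mol for the barrier lies 11.3 kcal/mol over the calculated value. The two sides differ by a -12.3 kcal/mol reaction energy, and the way back has a reverse barrier of 37.0 kcal/mol above the product.

The remaining question concerns the breaking bond. The optimised saddle point has C8-C7 at 2.14 Å at the transition state, with a C8-C7 bond order of 0.55. On that distance: the forecast of 2.15 Å for C8-C7 is 0.01 Å longer than the calculated value and counts as a hit. In terms of bond order, C8-C7 has made 47% of its change in bond order.

In short: a barrier of 24.7 kcal/mol above the reactant at B3LYP-D3/TZVP; C8-C7 at 2.14 Å at the transition state.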